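Take the substrate as drawn: `NC(=O)[C:9](/[CH:4]=[CH:2]/CCC[CH:8]=[CH2:7])=[CH2:6]>>NC(=O)[C:9]1=[CH:4][C@@H:2]2CCC[C@@H:8]2[CH2:7][CH2:6]1`. The carboxamide group sits on C9, an inner carbon of the unit C6, C9, C4, C2. C6 is a bare methylene end. C2 carries a chain of three methylene groups that runs to C8, and C8 is the inner carbon of a terminal alkene whose methylene end is C7. Apart from that chain, nothing is attached to C7 or C8.

Two bonds form, C2-C8 and C6-C7. C4-C9 rises to a double bond. C2-C4 drops to a single bond, C9-C6 drops to a single bond, and C8-C7 drops to a single bond. The product is a six-membered ring fused to a five-membered ring, with the carboxamide group still on a ring double bond. The step drawn here, read from left to right, is an intramolecular Diels-Alder reaction.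

How hard should this be? The forecaster reasoned that the alkene brought no activating group and that the amide would only mildly perturb the diene. It also expected the alkyl chain on the diene end to cost a little. The forecaster reasoned that the short chain held the two ends near each other, and it expected the ring closing through that chain to be twisted. The forecaster concluded that the barrier would sit close to that of an unactivated case, slightly eased by the chain. For the overall change, the forecaster reasoned that trading two pi bonds for two sigma bonds should pay strongly. It thought the new bicycle and the frozen chain would take some of that back, and that the conjugation kept with the amide would help.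

In the calculation, the saddle point is cis at the ring fusion. For the numbers that come next, here the level is ωB97M-V/def2-TZVP//B3LYP-D3(BJ)/def2-SVP in the gas phase, energies are told in electronic energy and a barrier is measured from the reactant at its lowest located minimum, save where something else is named. The calculation arrives at a barrier of 22.8 kcal/mol at ωB97M-V/def2-TZVP//B3LYP-D3(BJ)/def2-SVP in the gas phase, in electronic energy, above the reactant at its lowest located minimum. The blind forecast of 27.0 kcal/mol for the barrier in electronic energy above the reactant at its lowest located minimum at ωB97M-V/def2-TZVP//B3LYP-D3(BJ)/def2-SVP in the gas phase was 4.2 kcal/mol too high.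

A barrier also depends on where the count starts. Starting from the structure that the path itself reaches, the climb is a barrier of 21.5 kcal/mol at ωB97M-V/def2-TZVP//B3LYP-D3(BJ)/def2-SVP in the gas phase, in electronic energy, above the minimum at the reactant end of the path.

Now keep the structures and change the method: on the geometries optimised at B3LYP-D3(BJ)/def2-SVP, the saddle point's and those of the minima on both sides, the barrier in electronic energy above the reactant at its lowest located minimum in the gas phase comes to 17.5 kcal/mol at B3LYP-D3(BJ)/def2-SVP, 19.4 kcal/mol at M06-2X/6-31G(d), 21.1 kcal/mol at ωB97X-D/def2-SVP and 22.8 kcal/mol at ωB97M-V/def2-TZVP. Read as a shift, in electronic energy in the gas phase, the change from B3LYP-D3(BJ)/def2-SVP to M06-2X/6-31G(d)//B3LYP-D3(BJ)/def2-SVP raises the barrier, counted from the reactant at its lowest located minimum, by 1.9 kcal/mol. Likewise, in electronic energy in the gas phase, the change from B3LYP-D3(BJ)/def2-SVP to ωB97X-D/def2-SVP//B3LYP-D3(BJ)/def2-SVP raises the barrier, counted from the reactant at its lowest located minimum, by 3.6 kcal/mol.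

Where does the step lead? The path ends with a -42.2 kcal/mol reaction energy at ωB97M-V/def2-TZVP//B3LYP-D3(BJ)/def2-SVP in the gas phase, in electronic energy, between the minima at the two ends of the path. The same path also carries a -39.8 kcal/mol reaction energy at B3LYP-D3(BJ)/def2-SVP in the gas phase, in electronic energy, between the minima at the two ends of the path. The calculation also reports a -40.9 kcal/mol reaction energy at ωB97M-V/def2-TZVP//B3LYP-D3(BJ)/def2-SVP in the gas phase, in electronic energy, between the reactant and the product, each at its lowest located minimum. The blind forecast of -38.0 kcal/mol for the reaction energy in electronic energy between the reactant and the product, each at its lowest located minimum at ωB97M-V/def2-TZVP//B3LYP-D3(BJ)/def2-SVP in the gas phase was 2.9 kcal/mol too high.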